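The forecaster's first thought on seeing `C[C:5](=[O:10])[CH:1]=[C:3]=[O:6].C1CC[C:7](=[O:4])C1>>C[C:5]1=[CH:1][C:3](=[O:6])[O:4][C:7]2(CCCC2)[O:10]1` was that the central ketene carbon C3 should be a very electrophilic site. The step drawn here, read from left to right, is a [4+2] cycloaddition of an alpha-oxoketene with a carbonyl compound to a 1,3-dioxin-4-one. Partner A is `C[C:5](=[O:10])[CH:1]=[C:3]=[O:6]`, which bears C1, C3, C5, O6 and O10, and partner B is `[O:4]=[C:7]1CCCC1`, which bears O4 and C7. Two bonds form, O10-C7 and C3-O4. The product holds a six-membered ring, spiro-joined to the five-membered ring of the ketone. C5-C1 rises to a double bond. O10-C5 drops to a single bond, as do C1-C3 and C7-O4.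

The forecaster reasoned that the lone pair of the ketone oxygen O4 should reach toward C3 first. It judged that O10 would be a weak nucleophile, and it expected O10-C7 to lag well behind. The saddle point should then have C3-O4 fairly short and O10-C7 still long. The forecaster assumed that ketenes would react without much geometric reorganization, which should keep the barrier down. A ketone should be a poorer partner than an aldehyde, and that should push the barrier upward. The forecaster inferred a single figure for the barrier from these two points. The forecaster concluded that the long O10-C7 contact would offset the more developed C3-O4 bond, and it expected a central transition state.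

The calculation starts from the geometry. The product supplies the reference, with C3-O4 measuring 1.38 Å at the product end of the path and O10-C7 measuring 1.44 Å. The optimised saddle point has C3-O4 measuring 1.89 Å at the transition state. The forecast of 1.85 Å for C3-O4 is 0.04 Å shorter than the calculated value and counts as a hit. The second contact appears in the same structure, with O10-C7 measuring 2.29 Å. For this distance, the forecast of 2.30 Å for O10-C7 is 0.01 Å longer than the calculated value and counts as a hit.

How far have the two new bonds come? A word on the quantities comes next: bond orders are Wiberg bond orders in the IAO basis and charges are IAO charges, at B3LYP-D3(BJ)/def2-SVP. The saddle point carries C3-O4 with a bond order of 0.34 at the transition state and O10-C7 with a bond order of 0.12. C3-O4 stands at 35% of its change in bond order, and O10-C7 stands at 13% of its change in bond order. On average the two forming bonds stand at 24% of their change in bond order. As for the position of the saddle point on the path, the blind forecast that the transition state would be central does not hold: the saddle point is early.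

The framework of partner A shows C5-C1 with a bond order of 1.21 at the transition state, C1-C3 with a bond order of 1.43 and O10-C5 with a bond order of 1.63. The two carbonyl groups show C7-O4 with a bond order of 1.64 and C3-O6 with a bond order of 1.98.

The orbital energies of the two partners come next. Partner A has the HOMO of partner A at -7.1 eV at B3LYP-D3(BJ)/def2-SVP and the LUMO of partner A at -1.7 eV at B3LYP-D3(BJ)/def2-SVP. Partner B has the HOMO of partner B at -6.6 eV at B3LYP-D3(BJ)/def2-SVP and the LUMO of partner B at -0.6 eV at B3LYP-D3(BJ)/def2-SVP. Between the two pairings, the gap from the HOMO of partner B to the LUMO of partner A at B3LYP-D3(BJ)/def2-SVP, 4.9 eV, is smaller than the gap from the HOMO of partner A to the LUMO of partner B at B3LYP-D3(BJ)/def2-SVP, 6.5 eV. Turning to the charge itself, partner B has given up 0.19 e of charge at the transition state, and partner A has taken up 0.19 e of charge at the transition state. The ketone oxygen goes from a charge of -0.42 e on O4 at the reactant end of the path to a charge of -0.36 e on O4 at the transition state. The ketene carbon goes from a charge of 0.52 e on C3 at the reactant end of the path to a charge of 0.48 e on C3 at the transition state.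

What remains is the energy of the step. Throughout, energies are given in electronic energy at ωB97M-V/def2-TZVP//B3LYP-D3(BJ)/def2-SVP in the gas phase, unless something else is named, and a barrier is counted from the separated molecules. The overall step comes with a reaction energy in electronic energy between the separate, relaxed molecules of the two sides at ωB97M-V/def2-TZVP//B3LYP-D3(BJ)/def2-SVP in the gas phase that comes to -28.2 kcal/mol. For the saddle point, the calculation has a barrier in electronic energy above the complex of the two partners at ωB97M-V/def2-TZVP//B3LYP-D3(BJ)/def2-SVP in the gas phase that comes to 8.7 kcal/mol. The same saddle point carries a barrier in electronic energy above the separated molecules at ωB97M-V/def2-TZVP//B3LYP-D3(BJ)/def2-SVP in the gas phase that comes to 1.7 kcal/mol. The blind forecast of 19.0 kcal/mol for the barrier in electronic energy above the separated molecules at ωB97M-V/def2-TZVP//B3LYP-D3(BJ)/def2-SVP in the gas phase lies 17.3 kcal/mol over the calculated value.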